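`C[CH:4]=[N+:8]=[N-:9].C[C:6](Oc1ccccc1)=[CH2:7]`

The bonds change in a ring of five atoms: C4, N8 and N9 of `C[CH:4]=[N+:8]=[N-:9]`, and C6 and C7 of `C[C:6](Oc1ccccc1)=[CH2:7]`. C4 carries a methyl group and one hydrogen, and N8 stands between C4 and the terminal nitrogen N9. C6 bears a methyl group and the phenoxy group, while C7 is the methylene end. These two molecules can join in two ways. One connection, drawn as `C[CH:4]=[N+:8]=[N-:9].C[C:6](Oc1ccccc1)=[CH2:7]>>C[C@@H:4]1[N:8]=[N:9][CH2:7][C@@:6]1(C)Oc1ccccc1`, forms C4-C6 and N9-C7, and the carbon with the phenoxy group ends up bonded to C4. The other connection, drawn as `C[CH:4]=[N+:8]=[N-:9].C[C:6](Oc1ccccc1)=[CH2:7]>>C[C@H:4]1[N:8]=[N:9][C@@:6](C)(Oc2ccccc2)[CH2:7]1`, forms C4-C7 and N9-C6, and that carbon ends up bonded to N9. In both connections C4-N8 drops to a single bond. C6-C7 drops to a single bond as well. Each drawn product is a ring of five atoms with a double bond between the two nitrogens.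

Each connection also comes as two stereoisomers, made through the same bonds. Path 3 leads to `C[C@@H:4]1[N:8]=[N:9][CH2:7][C@@:6]1(C)Oc1ccccc1` and path 4 to `C[C@H:4]1[N:8]=[N:9][CH2:7][C@@:6]1(C)Oc1ccccc1`, both with C4-C6 in the ring. Path 2 leads to `C[C@@H:4]1[CH2:7][C@:6](C)(Oc2ccccc2)[N:9]=[N:8]1` and path 1 to `C[C@@H:4]1[CH2:7][C@@:6](C)(Oc2ccccc2)[N:9]=[N:8]1`, both with C4-C7 in the ring. Four paths therefore leave the same two molecules. How far have the new bonds come at each transition state? How high does each path reach, and can the four be told apart?

Bond orders are Wiberg bond orders in the IAO basis, at B3LYP-D3(BJ)/def2-SVP. The saddle point of path 3 shows lengths of 2.24 Å for C4-C6 and 2.24 Å for N9-C7 at the transition state of path 3. There, C4-C6 has covered 36% of the way to its product bond order, and N9-C7 has covered 33% of the way to its product bond order. In the calculation, C4-C6 and N9-C7 are about equally far along at the transition state of path 3. Path 4 has lengths of 2.23 Å for C4-C6 and 2.25 Å for N9-C7 at the transition state of path 4. At that point C4-C6 has covered 36% of the way to its product bond order, and N9-C7 has covered 32% of the way to its product bond order. The other connection comes next, with path 2 at lengths of 2.22 Å for C4-C7 and 2.31 Å for N9-C6 at the transition state of path 2. Here C4-C7 has covered 36% of the way to its product bond order, and N9-C6 has covered 28% of the way to its product bond order. Path 1 has lengths of 2.22 Å for C4-C7 and 2.31 Å for N9-C6 at the transition state of path 1. For this path, C4-C7 has covered 36% of the way to its product bond order, and N9-C6 has covered 28% of the way to its product bond order. Over the whole series, the transition state is early in all four paths.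

The energies come next. The setting, unless another is named: electronic energy, ωB97M-V/def2-TZVP//B3LYP-D3(BJ)/def2-SVP, the gas phase, with a barrier measured from the separated molecules. The connection through C4-C6 comes with a 19.5 kcal/mol barrier in electronic energy above the separated molecules at ωB97M-V/def2-TZVP//B3LYP-D3(BJ)/def2-SVP in the gas phase on path 3. Its other stereoisomer shows an 18.6 kcal/mol barrier in electronic energy above the separated molecules at ωB97M-V/def2-TZVP//B3LYP-D3(BJ)/def2-SVP in the gas phase on path 4. The connection through C4-C7 comes with a 17.7 kcal/mol barrier in electronic energy above the separated molecules at ωB97M-V/def2-TZVP//B3LYP-D3(BJ)/def2-SVP in the gas phase on path 2. Its other stereoisomer shows an 18.0 kcal/mol barrier in electronic energy above the separated molecules at ωB97M-V/def2-TZVP//B3LYP-D3(BJ)/def2-SVP in the gas phase on path 1.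

Within this last pair, the barrier in electronic energy above the separated molecules at ωB97M-V/def2-TZVP//B3LYP-D3(BJ)/def2-SVP in the gas phase of path 1 and that of path 2 lie 0.3 kcal/mol apart, which counts as about the same. As for a verdict, path 2 and path 1 lie too close to name a winner. Across the two connections, the barrier in electronic energy above the separated molecules at ωB97M-V/def2-TZVP//B3LYP-D3(BJ)/def2-SVP in the gas phase on path 2, 17.7 kcal/mol, is lower than that on path 3, 19.5 kcal/mol. For the pair of path 1 and path 3, the barrier in electronic energy above the separated molecules at ωB97M-V/def2-TZVP//B3LYP-D3(BJ)/def2-SVP in the gas phase on path 1, 18.0 kcal/mol, is lower than that on path 3, 19.5 kcal/mol. For path 4 beside path 2, the barrier in electronic energy above the separated molecules at ωB97M-V/def2-TZVP//B3LYP-D3(BJ)/def2-SVP in the gas phase on path 4, 18.6 kcal/mol, and that on path 2, 17.7 kcal/mol, are about the same. The four paths span a range of 1.8 kcal/mol between the lowest and the highest value of the barrier in electronic energy above the separated molecules at ωB97M-V/def2-TZVP//B3LYP-D3(BJ)/def2-SVP in the gas phase in the series. What do the four rings look like as products, measured against the two starting molecules? In rising order of the reaction energy in electronic energy between the separate, relaxed molecules of the two sides at ωB97M-V/def2-TZVP//B3LYP-D3(BJ)/def2-SVP in the gas phase: path 2, -41.6 kcal/mol; path 1, -40.4 kcal/mol; path 3, -35.8 kcal/mol, and path 4, -35.6 kcal/mol, about the same.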